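For the step `O=C(c1ccc[n:9][c:7]1[N:6]=[N+:8]=[N-:5])C(F)(F)F>>O=C(c1ccc[n:9]2[n:5][n:8][n:6][c:7]12)C(F)(F)F`, where on its path does the saddle point lie, and where does that place the step among the others of its class?

As drawn, from left to right, this step is an azide-tetrazole ring closure.

The bond to be made is N9-N5: N9-N5 forms between the ring nitrogen N9 and the terminal azide nitrogen N5. C7-N6, the link from the ring carbon C7 to the azide, gains double-bond character. N8-N5, the link between the central and the terminal azide nitrogen, goes down in bond order. No bond breaks outright in this step: each atom of the reactant stays joined to the neighbours it had, and the one new link is added to them.

Now the reactant as drawn. It is a pyridine ring, six-membered, with one ring nitrogen and five ring carbons. The ring nitrogen is N9, and in the reactant it carries no group of its own: its only neighbours are two ring carbons. One of these is C7, which bears the azide group through N6. The chain runs from N6 through N8 to N5, with a formal positive charge on N8 and a formal negative charge on N5. The other ring neighbour of C7 is a ring carbon that bears the trifluoroacetyl group, a carbonyl group whose carbon also carries a trifluoromethyl group. The three remaining ring carbons each carry one hydrogen.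

The product as drawn has no formal charges. It is a bicycle: a five-membered tetrazole ring of four nitrogens and one carbon, fused to the six-membered ring. N9 and C7 are the two atoms shared by the two rings, and N9 is now bonded to three atoms: its two ring carbons and N5. The trifluoroacetyl group stands on the same ring carbon on both sides of the arrow, next to C7, and it takes part in none of the listed bond changes.

How far a bond has come means the share that it has made of its change in Wiberg bond order between the path's two ends; energies are electronic, at B3LYP-D3(BJ)/def2-SVP, in the gas phase, counted from the minimum at the reactant end of the path.

20.7 kcal/mol is the barrier, +1.6 kcal/mol the reaction energy.

At the saddle point N9-N5 measures 1.98 Å (bond order 0.44).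

The 382 steps of its class, computed alike, have a median of 36% for how far the forming bond has come at the saddle point, and eight of ten lie between 23% and 39%; here it is 36%: this step lies inside that span.

Cut in two at their median reaction energy, +0.9 kcal/mol, these steps part so: the half with the lower reaction energies has its saddle points at a median of 25%, the other half at 38%: in this class the bonds have come less far at the saddle points of the steps with the lower reaction energies; this step is of the half with the higher reaction energies.

Three classes, computed alike and ordered by their median reaction energies, each with that median and, behind it, the median of how far the bonds have come at its saddle points: a 1,3-dipolar cycloaddition of an azomethine ylide to an alkyne, 123 steps: -67.2 kcal/mol, 21%; a transfer of two hydrogens from formic acid to a carbonyl group, drawn as one step, 66 steps: -17.7 kcal/mol, 42%; this step's class, 382 steps: +0.9 kcal/mol, 36%. With the geometries unchanged, a better level, ωB97M-V/def2-TZVP, gives this step a reaction energy of -3.9 kcal/mol. In electronic energy the step is therefore downhill, not uphill. At ωB97M-V/def2-TZVP the median reaction energy for this step's class would be about -5 kcal/mol in place of +0.9 kcal/mol, so over half of the steps counted for it are downhill, not uphill.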